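`[CH:4]#[N+:7][S-:5].C[C:1]1=[CH:3]CCCC1=O>>C[C@@:1]12C(=O)CCC[C@@H:3]1[CH:4]=[N:7][S:5]2`

`FC(F)[C:4]#[N+:7][S-:5].C[C:1]1=[CH:3]CCCC1=O>>C[C@:1]12C(=O)CCC[C@H:3]1[C:4](C(F)F)=[N:7][S:5]2`

Taken from left to right as drawn, the one reaction is a 1,3-dipolar cycloaddition of a nitrile sulfide to an alkene and so is the other.

The hydrogen member and the difluoromethyl member share their alkene on the left-hand side: a six-membered ring ketone in which C1 carries a methyl group and stands next to the carbonyl carbon, and C3 is joined to C1 by the ring double bond. Beside this alkene stands a nitrile sulfide, a chain of C4, N7 and S5 with a C4-N7 triple bond, a positive formal charge on N7 and a negative one on S5. The right-hand side of each reaction is one molecule with two fused rings: the six-membered ketone ring shares an edge with a new five-membered ring of one sulfur atom, one nitrogen atom and three carbon atoms. Two bonds form in each reaction, C4-C3 and S5-C1, and no bond breaks. C4-N7 is triple on the left-hand side and double on the right-hand side; C3-C1 is double on the left-hand side and single on the right-hand side; the formal charges on N7 and S5 are gone. The one changed group is the substituent on C4: a hydrogen atom in the hydrogen member, a difluoromethyl group in the difluoromethyl member. On both sides this group sits directly on C4, an atom whose bonds change.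

Structures are not part of the comparison: reactants and products are the gas-phase ones in both media; a difference of 1.0 kcal/mol or less is too close to call; above that, the lower reaction energy is the more negative or less positive one; both reaction energies are defined alike: the difference between the separate, relaxed molecules of the two sides, with the left-hand side subtracted; what is compared throughout is the electronic reaction energy at B3LYP-D3(BJ)/def2-SVP.

In the gas phase the hydrogen member shows a reaction energy of -40.8 kcal/mol, the difluoromethyl member one of -48.5 kcal/mol, so that the difluoromethyl member lies 7.7 kcal/mol lower.

In a conductor-like polarizable continuum model of toluene, -39.3 kcal/mol is computed as the reaction energy of the hydrogen member, -47.4 kcal/mol as that of the difluoromethyl member; the difference comes to 8.1 kcal/mol, and the lower value belongs to the difluoromethyl member.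

The difference, the difluoromethyl member's reaction energy less the hydrogen member's, is what a formal exchange would cost or give: the difluoromethyl member's reaction forwards together with the hydrogen member's backwards.

From the gas phase to the conductor-like model of toluene, +1.5 kcal/mol is the shift of the hydrogen member's reaction energy and +1.1 kcal/mol that of the difluoromethyl member's; with its sign, the difference is -7.7 kcal/mol before and -8.1 kcal/mol after the change, 0.4 kcal/mol apart.

For 1,131 pairs from 621 reactions of the class, a pair's difference changes by a median of 0.4 kcal/mol, against 1.4 kcal/mol for a reaction energy alone, both as sizes; in eight pairs out of ten the change is 0.8 kcal/mol or less; for the 879 pairs that can be ranked in the gas phase, the ranking in the conductor-like model of toluene is the same in 854, reversed in 1 and too close to call in 24; this pair was itself counted.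

Looking ahead to the next pair of this class, the difference in the gas phase serves as the estimate in the conductor-like model of toluene, to within 0.8 kcal/mol eight times out of ten; the ranking is kept in 854 of 879 ranked pairs; one reaction energy alone shifts by 1.4 kcal/mol in the median, at least double the 0.4 kcal/mol of a difference; whether the continuum model is right in itself, these counts do not say.

This pair's own difference changes by 0.4 kcal/mol between the two settings, within the rule's 0.8 kcal/mol; and the difluoromethyl member keeps the lower reaction energy from the gas phase to the conductor-like model of toluene.

How often such an estimate holds was counted on some computed cases of the class; for further cases it may hold less often.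

The gas-phase reaction energies are better taken from ωB97M-V/def2-TZVP, which on the same geometries gives -48.0 kcal/mol for the hydrogen member and -56.6 kcal/mol for the difluoromethyl member.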